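What do the drawn structures show? The methyl member is `C/[N:8]=[C:7](C)\[C:2](N)=[C:1](/C)N`, a chain of four reacting atoms, N8, C7, C2 and C1. N8 carries a methyl group, C2 an amino group, and C1 both an amino group and a methyl group. The whole reaction of this member is `C/[N:8]=[C:7](C)\[C:2](N)=[C:1](/C)N>>C[N:8]1[C:7](C)=[C:2](N)[C@:1]1(C)N`.

Which bonds change? C1-N8 forms, and with it a four-membered ring appears in the drawn product. C2-C1 drops to a single bond, C2-C7 rises to a double bond, and C7-N8 drops to a single bond. At the transition state the reacting atoms form a ring of four atoms.

What is changed between the two members? Only the group on C7. In the hydrogen member, `C/[N:8]=[CH:7]\[C:2](N)=[C:1](/C)N`, C7 bears a hydrogen where the other bears a methyl group. C7 is bonded to N8, one of the two atoms that gain the new bond, and it takes part in two of the bonds whose order changes. It gains no new partner itself.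

What would one expect from the structures alone? The forecaster reasoned that the group on C7 could act only indirectly. It thought that a methyl group there would give some electron density to the imine part but should do nothing much for the closing bond. The forecaster pictured the methyl group on C7 squeezed between the methyl group on N8 and the amino group on C2 as the ring angles tighten. It reasoned that a hydrogen would escape this squeeze. The forecaster therefore expected the hydrogen member to have the lower barrier, and it expected the gap between the two to be small but real.

How are the energies counted? Throughout, the level is B3LYP-D3/TZVP in the gas phase and the energies are given in electronic energy, unless something else is named; a barrier is counted from the reactant as the data set optimised it on its own. The energies are the RGD1 data set's own, at B3LYP-D3/TZVP; the set assigned each saddle point to its reaction with a trained classifier and reports no path followed from any of them at a DFT level; bond orders and charges are ours, at B3LYP-D3(BJ)/def2-SVP on the data set's geometries.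

Which member has which barrier? The blind forecast that the hydrogen member would have the lower barrier does not hold: the barrier in electronic energy at B3LYP-D3/TZVP in the gas phase (above the reactant as the data set optimised it on its own) for the hydrogen member, 45.4 kcal/mol, is higher than that for the methyl member, 44.2 kcal/mol.

How wide is the gap? From one member to the other, the barrier in electronic energy at B3LYP-D3/TZVP in the gas phase (above the reactant as the data set optimised it on its own) of the methyl member lies 1.2 kcal/mol below that of the hydrogen member. On its size: the blind forecast of 1.5 kcal/mol for the gap by which the hydrogen member would lie below the other, both barriers taken in electronic energy at B3LYP-D3/TZVP in the gas phase (above the reactant as the data set optimised it on its own), came out 2.7 kcal/mol too large.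

What does each saddle point look like at the new bond? For what follows, by bond order is meant the Wiberg bond order in the IAO basis, at B3LYP-D3(BJ)/def2-SVP on the data set's geometries. For the bond that closes the ring, the two members are about the same in the C1-N8 distance and the share of its change in bond order that C1-N8 has made, all at the transition state.

What do the products of the two members come to? On the product side, the reaction energy in electronic energy at B3LYP-D3/TZVP in the gas phase (between the molecules of the two sides, each as the data set optimised it on its own) for the hydrogen member, 20.3 kcal/mol, is higher than that for the methyl member, 17.7 kcal/mol.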